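Let us put the reactant end on the board, with every bond still as drawn: `C=C([C:7](N)=[O:6])[CH2:8][NH2:1]`. A methylene group, C8, carries the amine nitrogen N1 on one side and the alkene carbon on the other. That same alkene carbon bears the amide carbon C7, which is double-bonded to O6. The product we are heading for is `[H]/[N:1]=[CH:8]/C(=C)[CH:7](N)[OH:6]`.

What has to happen between the two drawings? H8 leaves C8 and ends up on C7, so C8-H8 breaks and C7-H8 forms. H1 leaves N1 and ends up on O6, so N1-H1 breaks and O6-H1 forms. C8-N1 rises to a double bond, and C7-O6 drops to a single bond. Two hydrogens travel, both from the amine side of the molecule to the amide side, and the reacting atoms form a ring of six atoms at the transition state.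

That leaves us with questions. Do the two hydrogens travel in one motion, or one after the other? Where on the path does the transition state lie? How high is the climb?

Two conventions before we walk along: the bond orders are of Wiberg's kind, in the IAO basis, and energies are given in electronic energy at B3LYP-D3(BJ)/def2-SVP in the gas phase, unless something else is named, and a barrier is counted from the minimum at the reactant end of the path.

We look at the beginning of the stretch and ask where the two hydrogens stand relative to the atoms that hold them and the atoms that will receive them. In the calculation, at 2% of the stretch of the path in which the bonds change the electronic energy at B3LYP-D3(BJ)/def2-SVP in the gas phase is 18.4 kcal/mol above the minimum at the reactant end of the path, with C7-H8 at 2.26 Å (bond order 0.00), O6-H1 at 1.73 Å (0.07), C8-H8 at 1.15 Å (0.87), N1-H1 at 1.01 Å (0.84).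

Next we move toward the top of the profile and keep our eyes on the same four contacts, H8 between its two carbons and H1 between nitrogen and oxygen. There, at 51% of that stretch the energy is 72.7 kcal/mol, with C7-H8 at 1.57 Å (bond order 0.39), O6-H1 at 1.55 Å (0.18), C8-H8 at 1.95 Å (0.23), N1-H1 at 1.08 Å (0.70).

Where is the saddle point itself? On this path the transition state comes at 54% of the stretch of the path in which the bonds change, and judged by how far the bond changes have come, the transition state is central.

Now the question of sequence, beginning with H8 alone. Between its old and its new carbon, along the path C8-H8 changes before C7-H8. Then we set the carbon-bound hydrogen against the nitrogen-bound one. On the breaking side, along the path N1-H1 lags behind C8-H8, and on the forming side, along the path C7-H8 changes before O6-H1. Does this split the path into separate parts? As computed, the path has a single stage.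

What remains is the height. The top of this path gives a barrier in electronic energy above the minimum at the reactant end of the path at B3LYP-D3(BJ)/def2-SVP in the gas phase that comes to 72.8 kcal/mol. A single-point energy on the same geometries gives a barrier in electronic energy above the minimum at the reactant end of the path at ωB97M-V/def2-TZVP//B3LYP-D3(BJ)/def2-SVP in the gas phase that comes to 79.3 kcal/mol.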